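The question: in the step `Fc1ccc([C:8]2=[C:4](F)[C:5](=[O:2])[C:10](=[O:1])[O:6]2)cc1>>[O+:1]#[C-:10].Fc1ccc([C:8](=[O:6])[C:4](F)=[C:5]=[O:2])cc1`, how high is the barrier, and how far does that number differ from level to level on one set of structures?

Two bonds break, O6-C10 and C10-C5, and the drawing shows none that forms. Both belong to C10, the ring carbon that carries O1, so C10 leaves with O1 as carbon monoxide. The ring of the reactant `[O:1]=[C:10]1[O:6][C:8](c2ccc(F)cc2)=[C:4](F)[C:5]1=[O:2]` has five atoms: O6, C8, C4, C5 and C10. C8 carries the fluorophenyl group, C4 carries fluorine, and C4-C8 is drawn as the double bond inside the ring. With O6-C10 gone, O6 stays on C8 alone, and O6-C8 rises to a double bond. With C10-C5 gone, C5-C4 rises to a double bond, C4-C8 drops to a single bond, and O1-C10 rises to a triple bond. What remains is the open chain `[O:2]=[C:5]=[C:4](F)[C:8](=[O:6])c1ccc(F)cc1`, with O2 on C5 and O6 on C8, beside `[C-]#[O+]`. The step drawn here, read from left to right, is a loss of carbon monoxide from a furan-2,3-dione to an alpha-oxoketene.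

The saddle point and the minima on both sides were optimised at B3LYP-D3(BJ)/def2-SVP, and every other level is a single point on those structures. How high does the saddle point stand above the reactant at the geometry's own level? How far does that figure differ at each of the other levels? And what energy lies between the two sides of the step?

Unless something else is named, an energy here is an electronic energy at B3LYP-D3(BJ)/def2-SVP in the gas phase and a barrier is counted from the reactant at its lowest located minimum.

Take the shifts from the geometry's own level, one at a time. Set against B3LYP-D3(BJ)/def2-SVP, M06-2X/6-31G(d)//B3LYP-D3(BJ)/def2-SVP moves the barrier, counted from the reactant at its lowest located minimum, by 0.4 kcal/mol: the two values count as about the same; both barriers are in electronic energy in the gas phase.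

Next come two levels that share a functional and differ in basis set. Set against B3LYP-D3(BJ)/def2-SVP, PBE0-D3(BJ)/def2-SVP//B3LYP-D3(BJ)/def2-SVP raises the barrier, counted from the reactant at its lowest located minimum, by 7.8 kcal/mol; both barriers are in electronic energy in the gas phase. With the other basis set, set against B3LYP-D3(BJ)/def2-SVP, PBE0-D3(BJ)/def2-TZVP//B3LYP-D3(BJ)/def2-SVP raises the barrier, counted from the reactant at its lowest located minimum, by 5.2 kcal/mol; both barriers are in electronic energy in the gas phase.

The last two levels again share a functional and differ in basis set. Set against B3LYP-D3(BJ)/def2-SVP, ωB97X-D/6-311+G(d,p)//B3LYP-D3(BJ)/def2-SVP moves the barrier, counted from the reactant at its lowest located minimum, by 1.0 kcal/mol: the two values count as about the same; both barriers are in electronic energy in the gas phase. With the other basis set, set against B3LYP-D3(BJ)/def2-SVP, ωB97X-D/def2-TZVP//B3LYP-D3(BJ)/def2-SVP moves the barrier, counted from the reactant at its lowest located minimum, by 0.5 kcal/mol: the two values count as about the same; both barriers are in electronic energy in the gas phase.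

Now the barriers themselves, in the same order of levels. One set of structures, the saddle point and the minima on both sides as optimised at B3LYP-D3(BJ)/def2-SVP, gives a barrier in electronic energy above the reactant at its lowest located minimum in the gas phase of 35.9 kcal/mol at B3LYP-D3(BJ)/def2-SVP, 36.3 kcal/mol at M06-2X/6-31G(d), 43.7 kcal/mol at PBE0-D3(BJ)/def2-SVP, 41.1 kcal/mol at PBE0-D3(BJ)/def2-TZVP, 34.9 kcal/mol at ωB97X-D/6-311+G(d,p) and 36.4 kcal/mol at ωB97X-D/def2-TZVP.

The two sides of the step remain, the ring on the left and the two separate molecules on the right. The geometry's own level assigns the step a 31.2 kcal/mol reaction energy at B3LYP-D3(BJ)/def2-SVP in the gas phase, in electronic energy, between the separate, relaxed molecules of the two sides. The single point that opened the shifts assigns it a 28.8 kcal/mol reaction energy at M06-2X/6-31G(d)//B3LYP-D3(BJ)/def2-SVP in the gas phase, in electronic energy, between the separate, relaxed molecules of the two sides. The next pair of levels assigns it a 39.5 kcal/mol reaction energy at PBE0-D3(BJ)/def2-SVP//B3LYP-D3(BJ)/def2-SVP in the gas phase, in electronic energy, between the separate, relaxed molecules of the two sides and a 35.1 kcal/mol reaction energy at PBE0-D3(BJ)/def2-TZVP//B3LYP-D3(BJ)/def2-SVP in the gas phase, in electronic energy, between the separate, relaxed molecules of the two sides. The last pair assigns it a 24.9 kcal/mol reaction energy at ωB97X-D/6-311+G(d,p)//B3LYP-D3(BJ)/def2-SVP in the gas phase, in electronic energy, between the separate, relaxed molecules of the two sides and a 26.0 kcal/mol reaction energy at ωB97X-D/def2-TZVP//B3LYP-D3(BJ)/def2-SVP in the gas phase, in electronic energy, between the separate, relaxed molecules of the two sides.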